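`COC(=O)[C:6](C)=[N+:2]=[N-:9].C[C:3](C1CC1)=[S:7]`

Five atoms make up the ring in which the bonds change: C6, N2, N9, C3 and S7. They belong to two molecules, and the drawn reaction shows how they meet: `COC(=O)[C:6](C)=[N+:2]=[N-:9].C[C:3](C1CC1)=[S:7]>>COC(=O)[C@:6]1(C)[N:2]=[N:9][C@:3](C)(C2CC2)[S:7]1`

As drawn, from left to right, this step is a 1,3-dipolar cycloaddition of a diazo compound to a thiocarbonyl group.

Which molecule brings which atoms? Partner A is `COC(=O)[C:6](C)=[N+:2]=[N-:9]`, which bears N2, C6 and N9, and partner B is `C[C:3](=[S:7])C1CC1`, which bears C3 and S7.

What has to change on the way from the left side to the right? Two bonds form: C6-S7 and N9-C3. Each of them joins partner A to partner B, so the chain of three atoms in partner A and the carbon-sulfur double bond of partner B close into one ring. In the drawing, C6-N2 drops to a single bond, and S7-C3 drops to a single bond.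

Which groups sit on the reacting atoms? C6 bears the ester group and a methyl group. C3 bears a methyl group and a cyclopropyl ring. That leaves several questions open. Does an intermediate lie on the way? Does one new bond run ahead of the other? Which partner gives electrons to which?

Which pairing of filled and empty orbitals lies closer in energy? The gap from the HOMO of partner A to the LUMO of partner B at B3LYP-D3(BJ)/def2-SVP, 4.6 eV, is larger than the gap from the HOMO of partner B to the LUMO of partner A at B3LYP-D3(BJ)/def2-SVP, 4.0 eV.

Now the saddle point between the two sides. How long are the new bonds there? The optimised structure has 2.45 Å for C6-S7 and 2.10 Å for N9-C3 at the transition state, with a single imaginary frequency of 347i cm-1. The ring in the product has a C6-S7 distance of 1.86 Å at the product end of the path and an N9-C3 distance of 1.48 Å.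

The bond orders are of Wiberg's kind, in the IAO basis and the charges are IAO charges, at B3LYP-D3(BJ)/def2-SVP. How far has each new bond come? The saddle point carries a bond order of 0.33 for C6-S7 at the transition state and a bond order of 0.38 for N9-C3. Put on the scale of the whole path, C6-S7 stands at 35% of its change in bond order, and N9-C3 stands at 38% of its change in bond order. Elsewhere in the ring, the calculation has a bond order of 1.27 for C6-N2, a bond order of 1.43 for S7-C3 and a bond order of 2.23 for N2-N9.

Does one new bond run ahead? N9-C3 and C6-S7 are about equally far along at the transition state, and along the path N9-C3 and C6-S7 change together. Is there an intermediate on the way? The path runs in one stage. Where between the two sides does the saddle point lie? This is an early transition state. On average the two forming bonds stand at 37% of their change in bond order at the transition state.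

What happens to the charge on the two atoms of C6-S7? The carbon shows -0.10 e on C6 at the reactant end of the path and 0.01 e on C6 at the transition state. The sulfur shows -0.14 e on S7 at the reactant end of the path and -0.13 e on S7 at the transition state.

How high is the climb to this point? What follows is electronic energy at ωB97M-V/def2-TZVP on geometries from B3LYP-D3(BJ)/def2-SVP in the gas phase, with each barrier counted from the separated molecules, wherever nothing else is named. The calculation arrives at a barrier of 8.2 kcal/mol in electronic energy above the separated molecules at ωB97M-V/def2-TZVP//B3LYP-D3(BJ)/def2-SVP in the gas phase.

Where does the step end? Its end comes at a -26.7 kcal/mol reaction energy in electronic energy between the separate, relaxed molecules of the two sides at ωB97M-V/def2-TZVP//B3LYP-D3(BJ)/def2-SVP in the gas phase.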